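Hydrogen member: `[CH:5]#[N+:1][O-:4].C/[CH:7]=[N:3]/C>>C[C@@H:7]1[O:4][N:1]=[CH:5][N:3]1C`

Methyl member: `C[C:5]#[N+:1][O-:4].C/[CH:7]=[N:3]/C>>C[C:5]1=[N:1][O:4][C@@H:7](C)[N:3]1C`

The two reactions drawn here belong to one class: read from left to right, each is a 1,3-dipolar cycloaddition of a nitrile oxide to an imine.

Both reactions use one and the same imine: C7 double-bonded to N3, a methyl group on each of those atoms, and a hydrogen on C7. Both also share the nitrile oxide core, a chain C5, N1, O4 with a triple bond C5-N1, a formal plus charge on N1 and a formal minus charge on O4. Two new bonds form: C5-N3 and O4-C7. N3-C7 drops to a single bond, and C5-N1 drops to a double bond; no bond breaks outright as drawn. The one changed group sits on C5: a hydrogen in the hydrogen member, a methyl group in the methyl member. C5 is itself a reacting atom, one that gains a bond. Each product is a neutral five-membered ring running O4, N1, C5, N3, C7, with a double bond C5-N1, methyl groups on N3 and C7, and the varied group still on C5.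

The level B3LYP-D3(BJ)/def2-SVP and the gas phase apply to every barrier here; at 1.0 kcal/mol or less a gap counts as too close to call; the zero of both barriers is the separated molecules; both kinds of energy rest on the geometries computed at B3LYP-D3(BJ)/def2-SVP, and the harmonic frequencies are computed there too; the free energies are for 298.15 K, each molecule taken as an ideal gas at 1 atm; from two separated molecules a barrier in free energy also counts the free motion that is lost when the two move as one at the saddle point, which the electronic energy leaves out.

The hydrogen member's barrier stands at 9.1 kcal/mol and the methyl member's at 8.0 kcal/mol in electronic energy: the two lie 1.1 kcal/mol apart, and the methyl member has the lower barrier.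

For the hydrogen member the barrier in free energy is 20.2 kcal/mol, for the methyl member it is 19.4 kcal/mol; with 0.8 kcal/mol between the two, the barriers are too close to call.

From electronic energy to free energy the hydrogen member's barrier moves by +11.1 kcal/mol and the methyl member's by +11.4 kcal/mol: the gap (the methyl member's barrier less the hydrogen member's) goes from -1.1 kcal/mol to -0.8 kcal/mol and so moves by 0.3 kcal/mol.

Taking the counted pairs of the class together, 70 pairs of 61 reactions, a single barrier moves by a median of 13.1 kcal/mol, the gap of a pair by a median of 0.8 kcal/mol, signs left aside; eight of ten gaps stay within 1.5 kcal/mol; among the 59 pairs with a called gap in electronic energy the order is the same in free energy for 46, the other way round for none and too close to call for 13; this pair is among those counted.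

When a further pair of the class is taken up, the gap in electronic energy stands for the gap in free energy, give or take 1.5 kcal/mol in eight cases of ten; against a gap's 0.8 kcal/mol, a barrier's own median move is 13.1 kcal/mol: twice as much or more; these numbers are on the change of the kind of energy alone, not on how true the harmonic treatment is.

With 0.3 kcal/mol, the move of this pair's gap lies within the allowance of 1.5 kcal/mol; the pair's order, called in electronic energy, comes too close to call in free energy.

How often such an estimate holds was counted on some computed cases of the class; for further cases it may hold less often.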